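`C1C[C:5](=[O+:8][O-:3])C1.[NH3:7]`

Which of C5-N7, O3-H7 and N7-H7 are made and which are broken in `C1C[C:5](=[O+:8][O-:3])C1.[NH3:7]>>C1C[C:5]([O:8][OH:3])([NH2:7])C1`?

The step drawn here, read from left to right, is an addition of an N-H bond across a carbonyl oxide. C5-N7 and O3-H7 are the two new bonds on the product side, and N7-H7 is the one that is gone: H7 passes from N7 to O3. Two molecules stand on the left. One, `[O-:3][O+:8]=[C:5]1CCC1`, is a ring of four carbon atoms in which C5 carries a double bond to O8; O8 bears a formal positive charge and is bonded to O3, which bears a formal negative charge. The other, `[NH3:7]`, is ammonia, with N7 as its nitrogen and H7 as one of its three hydrogens. One molecule stands on the right, `[NH2:7][C:5]1([O:8][OH:3])CCC1`, and it carries no formal charges. C5-O8 drops to a single bond. C5 now has four single bonds: to its two ring neighbours, to N7 of an amino group, and to O8 of a hydroperoxy group whose O3 carries the former H7.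

All energies are electronic energies in the gas phase; by reaction energy is meant the difference between the separate, relaxed molecules of the two sides; both levels are run on one set of geometries, from B3LYP-D3(BJ)/def2-SVP. For this step the calculation gives a reaction energy of -48.9 kcal/mol at M06-2X/def2-TZVP and of -47.4 kcal/mol at ωB97M-V/def2-TZVP: the reaction energy shifts by +1.5 kcal/mol. For this class (41 counted steps), the shift has its median at +0.9 kcal/mol; +0.4 kcal/mol to +1.6 kcal/mol holds eight of ten; this step is among those counted and lies inside that span. Given a further step of the class, the class's rule gives that step's reaction energy at ωB97M-V/def2-TZVP as the one at M06-2X/def2-TZVP plus 0.9 kcal/mol, allowing 0.7 kcal/mol, that span's farthest reach from its median; the margin tells how well the one level can stand in for the other in this class, not how accurate either is; the margin, 0.7 kcal/mol, is more than half of the median's 0.9 kcal/mol: the rule tells which way the reaction energy shifts rather than by how much. Applied to this step, the rule turns -48.9 kcal/mol into -48.0 kcal/mol (plus 0.9 kcal/mol); at ωB97M-V/def2-TZVP the calculation gives -47.4 kcal/mol; the difference, 0.6 kcal/mol, is inside the margin; the rule aside, 1.5 kcal/mol separates the value at M06-2X/def2-TZVP from the value at ωB97M-V/def2-TZVP.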